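`COc1ccc([C+]([CH:5]=[CH2:6])[CH:4]=[CH2:2])cc1>>COc1ccc(C2=[CH:4][CH2:2][CH2:6][CH+:5]2)cc1`

`CC(C)(C)[C+]([CH:5]=[CH2:6])[CH:4]=[CH2:2]>>CC(C)(C)C1=[CH:4][CH2:2][CH2:6][CH+:5]1`

Each of the two reactions drawn here, read from left to right, is a 4 pi electrocyclic ring closure of a pentadienyl cation.

The two reactants differ at a single place: the group on the central carbon of the cation. In the 4-methoxyphenyl member this group is a phenyl ring with a methoxy group on the ring carbon opposite the point of attachment, and in the tert-butyl member it is a tert-butyl group. Each reactant contains a chain of five carbons. The central carbon bears the formal positive charge and two vinyl arms, one made of C5 and C6, the other of C4 and C2, with C5 and C4 bonded to the central carbon. In both reactions C6-C2 forms between the two methylene ends of the chain. C6-C5 drops to a single bond, and C4-C2 drops to a single bond. As drawn, no bond breaks. The varied group is attached to the central carbon, which is next to C4 and C5 and two bonds away from C2 and from C6. Each product is a five-membered carbon ring that carries the varied group. In it, the carbon bearing the group is double-bonded to C4, C2 and C6 are methylene carbons, and C5 bears the formal positive charge.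

A gap is called only where it is larger than 1.0 kcal/mol; the geometries come from B3LYP-D3(BJ)/def2-SVP for both kinds of energy, the harmonic frequencies from the same level; the level B3LYP-D3(BJ)/def2-SVP and the gas phase apply to every barrier here; either member's barrier starts from the reactant at its lowest located minimum; zero-point-corrected means that the zero-point energy of the harmonic vibrations is added to the electronic energy.

In electronic energy one finds a barrier of 18.9 kcal/mol for the 4-methoxyphenyl member and of 7.8 kcal/mol for the tert-butyl member; the gap is 11.1 kcal/mol, and the lower barrier is the tert-butyl member's.

The barriers in the zero-point-corrected energy are 18.1 kcal/mol for the 4-methoxyphenyl member and 7.3 kcal/mol for the tert-butyl member; the gap is 10.8 kcal/mol, and the lower barrier is the tert-butyl member's.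

From electronic energy to the zero-point-corrected energy the 4-methoxyphenyl member's barrier moves by -0.8 kcal/mol and the tert-butyl member's by -0.5 kcal/mol: the gap (the tert-butyl member's barrier less the 4-methoxyphenyl member's) goes from -11.1 kcal/mol to -10.8 kcal/mol and so moves by 0.3 kcal/mol.

Over 45 counted pairs, made of 32 reactions of this class, barriers move by 0.6 kcal/mol in the median, gaps by 0.1 kcal/mol, each taken without its sign; in eight of ten pairs the gap moves by 0.2 kcal/mol at most; of the 40 pairs whose gap is called in electronic energy, the order in the zero-point-corrected energy is the same in 40, the reverse in none and too close to call in none; this pair is among those counted.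

If a further pair of this class is in question, the gap in the zero-point-corrected energy is estimated as the gap in electronic energy, plus or minus 0.2 kcal/mol in eight cases of ten; against a gap's 0.1 kcal/mol, a barrier's own median move is 0.6 kcal/mol: twice as much or more; what is counted is what the change of the kind of energy does to a pair's gap, not the error of the harmonic treatment.

This pair's gap moves by 0.3 kcal/mol, beyond the allowance of 0.2 kcal/mol; the tert-butyl member has the lower barrier in electronic energy and in the zero-point-corrected energy alike: the order holds.

How often such an estimate holds was counted on some computed cases of the class; for further cases it may hold less often.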